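`c1ccc([C:1]#[N+:9][S-:8])cc1.FC(F)(F)C[C:4]#[CH:6]>>FC(F)(F)C[c:4]1[c:1](-c2ccccc2)[n:9][s:8][cH:6]1`

`c1ccc([C:1]#[N+:9][S-:8])cc1.COC(=O)OC[C:4]#[CH:6]>>COC(=O)OC[c:4]1[c:1](-c2ccccc2)[n:9][s:8][cH:6]1`

As drawn, from left to right, either reaction is a 1,3-dipolar cycloaddition of a nitrile sulfide to an alkyne.

What stays the same in both reactions is the nitrile sulfide. It has a benzene ring on C1, with C1 triple-bonded to N9 and N9 bonded to S8; the formal plus charge sits on N9 and the formal minus charge on S8. The partner in each case is a terminal alkyne, with C4 triple-bonded to C6 and a hydrogen on C6. Two bonds form: C1-C4 and S8-C6. No bond breaks as drawn. The triple bonds C1-N9 and C4-C6 stay on as bonds of the new ring.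

The one change is on the alkyne, on the methylene carbon attached to C4. In the trifluoromethyl member that methylene carries a trifluoromethyl group. In the methoxycarbonyloxy member it carries a methoxycarbonyloxy group, bound through oxygen. The changed group stands on no reacting atom: C4 gains a bond, and the group sits on the methylene next to C4.

Each product is an isothiazole. Its ring has five atoms. Going round it, the order is S8, N9, C1, C4, C6, and back to S8. The phenyl group stays on C1, the hydrogen stays on C6, and the methylene with its group stays on C4.

Which barrier is the lower is said only for gaps over 1.0 kcal/mol; the geometries come from B3LYP-D3(BJ)/def2-SVP for both levels; either member's barrier starts from the separated molecules; all barriers here are electronic energies in the gas phase.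

The trifluoromethyl member comes to a barrier of 7.5 kcal/mol at B3LYP-D3(BJ)/def2-SVP, the methoxycarbonyloxy member to one of 6.3 kcal/mol: the methoxycarbonyloxy member has the lower barrier, by 1.2 kcal/mol.

At B3LYP-D3(BJ)/def2-TZVP the calculation gives 9.9 kcal/mol for the trifluoromethyl member and 8.6 kcal/mol for the methoxycarbonyloxy member: the methoxycarbonyloxy member has the lower barrier, by 1.3 kcal/mol.

Between B3LYP-D3(BJ)/def2-SVP and B3LYP-D3(BJ)/def2-TZVP the two barriers move by +2.4 kcal/mol (the trifluoromethyl member) and +2.3 kcal/mol (the methoxycarbonyloxy member); the gap between the two, counted as the methoxycarbonyloxy member's barrier less the trifluoromethyl member's, changes from -1.2 kcal/mol to -1.3 kcal/mol, by 0.1 kcal/mol.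

Over 383 counted pairs, made of 291 reactions of this class, the median size of a barrier's move is 2.2 kcal/mol, that of a gap's move 0.2 kcal/mol; 0.6 kcal/mol or less is the move of eight gaps in ten; the order that is called at B3LYP-D3(BJ)/def2-SVP, in 134 pairs, stands at B3LYP-D3(BJ)/def2-TZVP in 106, is turned round in 1 and is too close to call in 27; this pair is one of those counted.

Should a further pair of this class come up, the gap at B3LYP-D3(BJ)/def2-SVP stands for the gap at B3LYP-D3(BJ)/def2-TZVP, give or take 0.6 kcal/mol in eight cases of ten; the barriers themselves move at least twice as far: 2.2 kcal/mol in the median against 0.2 kcal/mol; these numbers leave aside how near either level comes to the truth.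

This pair's gap moves by 0.1 kcal/mol, within the allowance of 0.6 kcal/mol; and the order stands: the lower barrier is the methoxycarbonyloxy member's at B3LYP-D3(BJ)/def2-SVP and at B3LYP-D3(BJ)/def2-TZVP.

How often such an estimate holds was counted on some computed cases of the class; for further cases it may hold less often.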